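The formyl member: `O=C[C:7](=[CH2:9])[CH2:8][S:2][C:4]#[N:5]>>O=C[C:7]([CH2:9][N:5]=[C:4]=[S:2])=[CH2:8]`. The trimethylsiloxy member: `C[Si](C)(C)O[C:7](=[CH2:9])[CH2:8][S:2][C:4]#[N:5]>>C[Si](C)(C)O[C:7]([CH2:9][N:5]=[C:4]=[S:2])=[CH2:8]`. The two reactions shown share their class: either one, taken from left to right as drawn, is a [3,3]-sigmatropic rearrangement of an allylic cyanate or thiocyanate to an isocyanate or isothiocyanate.

One change separates the two structures: the group on C7 is a formyl group in the formyl member and a trimethylsiloxy group in the trimethylsiloxy member. Formyl is bonded to C7 through its carbon, trimethylsiloxy through its oxygen. The left-hand side of each reaction is a thiocyanate: C7 is double-bonded to the methylene end C9 and singly bonded to C8, C8 carries S2, and S2 carries C4, which has a triple bond to N5. The right-hand side of each is an isothiocyanate: the chain N5, C4, S2 is attached to C9 through nitrogen, and C8 is the methylene end.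

The bond changes are the same in both reactions. N5-C9 is new and S2-C8 is gone. C7-C9 drops to a single bond, while C8-C7 and C4-S2 each rise to a double bond. The triple bond N5-C4 is a double bond on the right.

The changed group stands on C7 on both sides. C7 carries two of the bonds that change, C7-C9 and C8-C7, and it is next to C8 and C9, the carbons of S2-C8 and N5-C9.

Both reaction energies are defined alike: the difference between the reactant and the product, each at its lowest located minimum, with the left-hand side subtracted; the four numbers rest on the structures optimised at B3LYP-D3(BJ)/def2-SVP; which member has the lower, that is the more negative, reaction energy is said only for differences above 1.0 kcal/mol; what is compared throughout is the electronic reaction energy in the gas phase. For the reaction energy at B3LYP-D3(BJ)/def2-SVP the calculation returns -10.1 kcal/mol for the formyl member and -12.7 kcal/mol for the trimethylsiloxy member; the trimethylsiloxy member's reaction energy is the lower of the two, by 2.6 kcal/mol. At ωB97M-V/def2-TZVP the reaction energy of the formyl member is -1.9 kcal/mol and that of the trimethylsiloxy member -5.0 kcal/mol: the trimethylsiloxy member is lower in reaction energy by 3.1 kcal/mol. The trimethylsiloxy member's reaction energy less the formyl member's equals the energy of an exchange on paper, in which the trimethylsiloxy member's reaction runs forwards and the formyl member's backwards. Between B3LYP-D3(BJ)/def2-SVP and ωB97M-V/def2-TZVP the shifts in reaction energy are +8.2 kcal/mol for the formyl member, +7.7 kcal/mol for the trimethylsiloxy member; the difference reads -2.6 kcal/mol at B3LYP-D3(BJ)/def2-SVP and -3.1 kcal/mol at ωB97M-V/def2-TZVP and so changes by 0.5 kcal/mol. From 148 reactions of this class 206 pairs were formed and counted: a reaction energy shifts by 4.2 kcal/mol in the median, a difference by 0.5 kcal/mol (sizes only); eight in ten differences change by 1.3 kcal/mol at most; a lower member can be named at B3LYP-D3(BJ)/def2-SVP in 152 pairs: at ωB97M-V/def2-TZVP the same member is lower in 146, the other in none, and the call is too close in 6; this pair was itself counted. For one more pair from the class, the difference at B3LYP-D3(BJ)/def2-SVP serves as the estimate at ωB97M-V/def2-TZVP, to within 1.3 kcal/mol eight times out of ten; the lower member stays the lower in 146 of 152 pairs that can be ranked; the 0.5 kcal/mol of a difference compares with 4.2 kcal/mol for a reaction energy on its own: at least double; the accuracy of either level is not what these counts test. This pair's own difference changes by 0.5 kcal/mol between the two settings, within the rule's 1.3 kcal/mol; the trimethylsiloxy member stays the lower member, at B3LYP-D3(BJ)/def2-SVP and at ωB97M-V/def2-TZVP.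

How often such an estimate holds was counted on some computed cases of the class; for further cases it may hold less often.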